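`COC(=O)[C:9]1=[CH:2][CH:1]=[CH:3]C1.C[CH:7]=[O:6]>>COC(=O)[C@:9]12C[C@H:3]([CH:1]=[CH:2]1)[C@H:7](C)[O:6]2`

`COC(=O)[C:9]1=[CH:2][CH:1]=[CH:3]C1.FC(F)(F)[CH:7]=[O:6]>>COC(=O)[C@@:9]12C[C@@H:3]([CH:1]=[CH:2]1)[C@@H:7](C(F)(F)F)[O:6]2`

Taken from left to right as drawn, the one reaction is a hetero-Diels-Alder reaction of a diene with a heterodienophile and so is the other.

One change between the two drawings, and it is on C7: the methyl member carries a methyl group there, the trifluoromethyl member a trifluoromethyl group. The rest of this note is true of both members.

Left-hand side, two molecules: a five-membered carbon ring with double bonds between C9 and C2 and between C1 and C3, an ester group on C9 and a methylene closing the ring between C3 and C9; and an aldehyde, with C7 double-bonded to O6. Right-hand side, one molecule: a bicycle built on a six-membered ring of C9, C2, C1, C3, C7 and O6, with that methylene as a one-carbon bridge between C9 and C3.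

New on the right: two bonds. C3-C7 forms, joining the ring to the aldehyde carbon. C9-O6 forms, joining the ring to the aldehyde oxygen. Three double bonds of the left-hand side are gone: C7-O6 drops to a single bond, C2-C9 drops to a single bond, C3-C1 drops to a single bond. C1-C2 rises to a double bond.

Where the changed group sits: directly on an atom whose bonds change. On the left-hand side C7 is the aldehyde carbon, bearing the group, O6 and a hydrogen. On the right-hand side C7 is a ring atom between C3 and O6, with the group on it as a substituent of the six-membered ring.

Two reaction energies within 1.0 kcal/mol of each other are too close to call; otherwise the more negative one is named as the lower; only the level changes; the reaction energies stay electronic and in the gas phase; reactants and products keep the structures optimised at B3LYP-D3(BJ)/def2-SVP, at whichever level their energy is computed; for both members the reaction energy is taken between the separate, relaxed molecules of the two sides, right-hand side less left-hand side.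

Taken at M06-2X/def2-TZVP, the reaction energy is -4.6 kcal/mol in the methyl member's case and -13.1 kcal/mol in the trifluoromethyl member's; the two differ by 8.5 kcal/mol, with the trifluoromethyl member the lower.

The methyl member has a reaction energy of -6.2 kcal/mol at ωB97M-V/def2-TZVP, the trifluoromethyl member one of -14.6 kcal/mol: a difference of 8.4 kcal/mol, and the trifluoromethyl member lies lower.

The difference, the trifluoromethyl member's reaction energy less the methyl member's, is what a formal exchange would cost or give: the trifluoromethyl member's reaction forwards together with the methyl member's backwards.

As the level changes, the methyl member's reaction energy shifts by -1.6 kcal/mol, the trifluoromethyl member's by -1.5 kcal/mol; the difference was -8.5 kcal/mol and becomes -8.4 kcal/mol: a change of 0.1 kcal/mol.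

For 527 pairs from 530 reactions of the class, 0.2 kcal/mol is the median size of a difference's change, 0.7 kcal/mol that of a reaction energy's shift; in eight pairs out of ten the change is 0.5 kcal/mol or less; a lower member can be named at M06-2X/def2-TZVP in 373 pairs: at ωB97M-V/def2-TZVP the same member is lower in 354, the other in none, and the call is too close in 19; this pair was itself counted.

If the pair is a new one of this class, estimate the difference at ωB97M-V/def2-TZVP by the one at M06-2X/def2-TZVP; eight times out of ten the two lie within 0.5 kcal/mol; of the 373 ranked pairs the ranking survives in 354; one reaction energy alone shifts by 0.7 kcal/mol in the median, at least double the 0.2 kcal/mol of a difference; agreement between the two settings is counted; the accuracy of either level is a separate matter.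

The rule, applied to this pair, misses by 0.1 kcal/mol, within the 0.5 kcal/mol allowed; and the trifluoromethyl member keeps the lower reaction energy from M06-2X/def2-TZVP to ωB97M-V/def2-TZVP.

How often such an estimate holds was counted on some computed cases of the class; for further cases it may hold less often.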